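`N#Cc1cccc([C@@:9]23[CH:5]=[CH:3][C@@H:10]([CH:1]=[CH:4]2)[CH2:2][CH2:11]3)c1>>N#Cc1cccc(-[c:9]2[cH:5][cH:3][cH:10][cH:1][cH:4]2)c1.[CH2:2]=[CH2:11]`

`Clc1ccccc1[C@@:9]12[CH:5]=[CH:3][C@@H:10]([CH:1]=[CH:4]1)[CH2:2][CH2:11]2>>Clc1ccccc1-[c:9]1[cH:5][cH:3][cH:10][cH:1][cH:4]1.[CH2:2]=[CH2:11]`

Each of the two reactions drawn here, read from left to right, is a retro-Diels-Alder loss of an alkene from a bicyclooctadiene to an arene.

The 3-cyanophenyl member and the 2-chlorophenyl member differ at one place: the aryl group on C9. Everything else in the two starting materials is drawn alike, and the atom labels stand for the same positions in both. Each molecule is a bicyclooctadiene: a six-membered carbon ring with a two-carbon bridge across it. C9 and C10 are the bridgeheads. C9 carries the aryl group and C10 carries a hydrogen. Three links run between them: C5 and C3, joined by a double bond; C4 and C1, joined by a double bond; and C11 and C2, joined by a single bond, with C11 on C9 and C2 on C10. In both reactions C9-C11 and C10-C2 break, and the drawing shows no new bond between atoms that were apart. C2-C11 rises to a double bond. C9-C5, C9-C4, C3-C10 and C10-C1 gain double-bond character. The changed group sits directly on C9, an atom that loses a bond. In the 3-cyanophenyl member the cyano group stands on the aryl ring with one ring carbon between it and the carbon bound to C9. In the 2-chlorophenyl member the chlorine stands on the ring carbon right next to that carbon. The products are ethene, from C2 and C11, and a biaryl: a benzene ring with the 3-cyanophenyl group or the 2-chlorophenyl group on C9.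

The two barriers have one kind of zero: the reactant at its lowest located minimum; every barrier below is an electronic energy in the gas phase; gaps of 1.0 kcal/mol or less are left uncalled; no structure is optimised anew for either level: the geometries are those of B3LYP-D3(BJ)/def2-SVP. For the 3-cyanophenyl member the barrier at B3LYP-D3(BJ)/def2-SVP is 26.7 kcal/mol, for the 2-chlorophenyl member it is 29.0 kcal/mol; the 3-cyanophenyl member's is the lower by 2.3 kcal/mol. The 3-cyanophenyl member's barrier stands at 34.1 kcal/mol and the 2-chlorophenyl member's at 35.8 kcal/mol at ωB97M-V/def2-TZVP: the two lie 1.7 kcal/mol apart, and the 3-cyanophenyl member has the lower barrier. With the change of level the 3-cyanophenyl member's barrier moves by +7.4 kcal/mol and the 2-chlorophenyl member's by +6.8 kcal/mol: the gap (the 2-chlorophenyl member's barrier less the 3-cyanophenyl member's) goes from +2.3 kcal/mol to +1.7 kcal/mol and so moves by 0.6 kcal/mol. Taking the counted pairs of the class together, 86 pairs of 83 reactions, the median size of a barrier's move is 6.7 kcal/mol, that of a gap's move 0.3 kcal/mol; 0.9 kcal/mol or less holds for eight of ten gaps; where the gap is called at B3LYP-D3(BJ)/def2-SVP, in 35 pairs, the order holds at ωB97M-V/def2-TZVP in 34, turns in none and is too close to call in 1; this pair is among those counted. Should a further pair of this class come up, the gap at B3LYP-D3(BJ)/def2-SVP carries over to ωB97M-V/def2-TZVP as it is, within 0.9 kcal/mol in eight cases of ten; a barrier by itself moves by 6.7 kcal/mol in the median, at least twice as far as a gap (0.3 kcal/mol); these numbers are on the change of level alone, not on how true either level is. Worked on this pair: a move of 0.6 kcal/mol, within the 0.9 kcal/mol that eight of ten keep; the order of the two holds, with the 3-cyanophenyl member the lower at B3LYP-D3(BJ)/def2-SVP as at ωB97M-V/def2-TZVP.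

How often such an estimate holds was counted on some computed cases of the class; for further cases it may hold less often.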